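The bonds to be made and broken in `[CH3:8][OH:5].CC(C)C/[CH:6]=[N:3]/C>>[CH2:8]=[O:5].CC(C)C[CH2:6][NH:3]C` all run to the hydrogens H8 and H5: H8-C8 breaks and H8-C6 forms, carrying H8 from carbon to carbon, and O5-H5 breaks and H5-N3 forms, carrying H5 from oxygen to nitrogen. The molecule that gives up both hydrogens is methanol, in which C8 bears H8 and two further hydrogens, and O5, joined to C8, bears H5. The molecule that takes them up is an imine with a double bond between C6 and N3. C6 bears one hydrogen and an isobutyl group, joined through its methylene end, and N3 bears a methyl group. On the alcohol side, C8-O5 rises to a double bond, and the product is formaldehyde. On the imine side, C6-N3 drops to a single bond, and the product is a secondary amine in which C6 now bears the former H8 and N3 bears the former H5.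

54 reactions that we have computed ourselves make up a card (the numbers of one class's reactions, counted together) of this reaction's class: each is, as drawn, an uncatalysed transfer of two hydrogens from an alcohol to an imine; all of them pair an alkanol, a primary alcohol, or a secondary alcohol with a methyl group on the carbinol carbon, with an imine of formaldehyde, an N-methyl aldimine of another aldehyde or an imine of acetone; they have 7 to 11 non-hydrogen atoms in all. Measured from the separated molecules, every barrier here is an electronic energy at ωB97M-V/def2-TZVP//B3LYP-D3(BJ)/def2-SVP in the gas phase. Eight of ten barriers of the card lie between 28.1 kcal/mol and 31.3 kcal/mol; the median is 29.4 kcal/mol. The card checks itself: one member is left out and estimated by the median of the rest, and so each in turn; the mean miss is 1.0 kcal/mol, and for 85% of the members the estimate comes within two kcal/mol. This reaction's own estimate, made without it, is 29.4 kcal/mol. This reaction's barrier from the calculation itself is 30.3 kcal/mol. The range of eight in ten of the card's barriers has this one inside it. The estimate is 0.9 kcal/mol too low; this miss is about as large as the card's mean error, 1.0 kcal/mol. At the saddle point, for H8-C6 the card's middle eight tenths run from 1.51 Å to 1.54 Å, the card's estimate is 1.53 Å, the calculated length 1.53 Å; for H5-N3 the card's middle eight tenths run from 1.10 Å to 1.16 Å, the card's estimate is 1.14 Å, the calculated length 1.12 Å; for H8-C8 the card's middle eight tenths run from 1.26 Å to 1.29 Å, the card's estimate is 1.28 Å, the calculated length 1.28 Å; for O5-H5 the card's middle eight tenths run from 1.32 Å to 1.47 Å, the card's estimate is 1.37 Å, the calculated length 1.41 Å.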